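`O=[N+]([O-])c1cccc(-c2ccc3[c:4]([C:9](=[O:2])[O-:10])[n:6][o:1][c:8]3c2)c1`

The bonds to name are C9-C4 and N6-O1, in this reaction: `O=[N+]([O-])c1cccc(-c2ccc3[c:4]([C:9](=[O:2])[O-:10])[n:6][o:1][c:8]3c2)c1>>[O:2]=[C:9]=[O:10].O=[N+]([O-])c1cccc(-c2ccc([C:4]#[N:6])[c:8]([O-:1])c2)c1`. Both are drawn as breaking, and the drawing marks no bond as forming. On the left stands one anion. Its five-membered ring holds C4, N6, O1, C8 and one unlabelled carbon, and that ring is fused to a benzene ring carrying a nitrophenyl group. C4 carries the carboxylate, made up of C9, O2 and O10, with the formal negative charge on O10. On the right stand two species. C9 has left as carbon dioxide, and O10-C9 rises to a double bond. C4 and N6 now make up the cyano group, joined by a triple bond. O1 stays on C8 and carries the formal negative charge. The nitro group is drawn alike on both sides.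

The step drawn here, read from left to right, is a Kemp decarboxylation, in which a 1,2-benzisoxazole-3-carboxylate loses carbon dioxide as the N-O bond breaks, drawn as one step.

Two questions stay open from the drawing alone. How high is the saddle point between these two ends? And how much does the number quoted for that height depend on the method and on the surrounding medium? One saddle point can carry several correct numbers. From here on, unless the sentence names something else, read every energy as electronic energy at ωB97M-V/def2-TZVP on geometries from B3LYP-D3(BJ)/ma-def2-SVP (with p functions on hydrogen) in a conductor-like polarizable continuum model of acetonitrile and every barrier as measured from the reactant at its lowest located minimum; the geometries were optimised in that medium too.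

Breaking C9-C4 and N6-O1 costs a 27.9 kcal/mol barrier at ωB97M-V/def2-TZVP//B3LYP-D3(BJ)/ma-def2-SVP (with p functions on hydrogen) in a conductor-like polarizable continuum model of acetonitrile, in electronic energy, above the reactant at its lowest located minimum. Now keep the structures and change the method. The barrier in electronic energy above the reactant at its lowest located minimum in a conductor-like polarizable continuum model of acetonitrile, always with the saddle point and the minima on both sides as optimised at B3LYP-D3(BJ)/ma-def2-SVP (with p functions on hydrogen), comes to 20.4 kcal/mol at B3LYP-D3(BJ)/ma-def2-SVP (with p functions on hydrogen), 17.4 kcal/mol at B3LYP-D3(BJ)/def2-TZVP, 24.5 kcal/mol at PBE0-D3(BJ)/def2-TZVP, 26.6 kcal/mol at ωB97X-D/def2-TZVP and 27.9 kcal/mol at ωB97M-V/def2-TZVP.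

What does the surrounding medium do at the same saddle point? Going from the gas phase to a conductor-like polarizable continuum model of dichloromethane at B3LYP-D3(BJ)/ma-def2-SVP (with p functions on hydrogen), both on the geometries optimised in a conductor-like polarizable continuum model of acetonitrile, in electronic energy, raises the barrier, counted from the reactant at its lowest located minimum, by 11.8 kcal/mol. Next, going from the gas phase to a conductor-like polarizable continuum model of acetonitrile at B3LYP-D3(BJ)/ma-def2-SVP (with p functions on hydrogen), both on the geometries optimised in a conductor-like polarizable continuum model of acetonitrile, in electronic energy, raises the barrier, counted from the reactant at its lowest located minimum, by 13.1 kcal/mol. The third case is this: going from the gas phase to a conductor-like polarizable continuum model of water at B3LYP-D3(BJ)/ma-def2-SVP (with p functions on hydrogen), both on the geometries optimised in a conductor-like polarizable continuum model of acetonitrile, in electronic energy, raises the barrier, counted from the reactant at its lowest located minimum, by 13.4 kcal/mol.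

Where does the step lead? It leads to the two species on the right. The step shows a reaction energy of -23.5 kcal/mol at B3LYP-D3(BJ)/ma-def2-SVP (with p functions on hydrogen) in a conductor-like polarizable continuum model of acetonitrile, in electronic energy, between the minima at the two ends of the path. It also shows a reaction energy of -25.2 kcal/mol at ωB97M-V/def2-TZVP//B3LYP-D3(BJ)/ma-def2-SVP (with p functions on hydrogen) in a conductor-like polarizable continuum model of acetonitrile, in electronic energy, between the minima at the two ends of the path.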